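`C[Si:9](C)(C)[C@H:3]1[CH:1]=[CH:6][CH:7]=[C:2]1C(F)F`

On the left-hand ring the trimethylsilyl group sits on C3, a saturated ring carbon that also carries one hydrogen. The next ring carbon, C2, carries the difluoromethyl group and is one end of the diene. The drawing makes the change plain: `C[Si:9](C)(C)[C@H:3]1[CH:1]=[CH:6][CH:7]=[C:2]1C(F)F>>C[Si:9](C)(C)[C@@:2]1(C(F)F)[CH:3]=[CH:1][CH:6]=[CH:7]1`. Si9-C3 breaks and Si9-C2 forms, and C2 ends up holding both the silyl group and the difluoromethyl group. Around the ring, C3-C1 and C7-C6 rise to double bonds while C2-C7 and C6-C1 drop to single bonds.

As drawn, from left to right, this step is a [1,5]-sigmatropic shift of a silyl group around a cyclopentadiene ring.

From the structures alone one would expect silicon to bridge C2 and C3 at once in a single transition state. The forecaster reasoned that the diffuse valence orbitals of silicon could reach both carbons. The forecaster reasoned that Si9-C3 should lengthen as Si9-C2 shortens, with neither bond clearly leading. The forecaster thought that the difluoromethyl group on C2 should reduce the electron density at the carbon that silicon approaches, and it thought that this should raise the barrier somewhat. The ease of silicon migration should still keep the barrier below that of a hydrogen or alkyl shift in the same ring. The forecaster expected a central transition state near the midpoint, and it expected the path to run smoothly in a single stage with no intermediate.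

Now to the calculation. What follows is electronic energy at B3LYP-D3(BJ)/def2-SVP in the gas phase wherever nothing else is named, with each barrier counted from the minimum at the reactant end of the path. By bond order is meant the Wiberg bond order in the IAO basis, by charge the IAO charge.

Where does the transition state lie? The transition state comes at 49% of the stretch of the path in which the bonds change. The bonds to watch there are Si9-C2 and Si9-C3. 49% into the stretch of the path in which the bonds change, the electronic energy at B3LYP-D3(BJ)/def2-SVP in the gas phase stands at 16.4 kcal/mol above the minimum at the reactant end of the path; Si9-C2 is 2.29 Å long (bond order 0.32), Si9-C3 is 2.20 Å long (0.40). The blind forecast that the transition state would be central holds: judged by how far the bond changes have come at the transition state, 46% on average (under 40% early, over 60% late), the transition state is central; the per cent of the stretch says where it lies on the way, which is another measure.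

Do Si9-C3 and Si9-C2 change together or one after the other? The blind forecast that the two bonds would change together along the path holds: along the path Si9-C3 and Si9-C2 change together.

How high is the climb? In the calculation, the crossing of silicon from C3 to C2 faces a 15.3 kcal/mol barrier in electronic energy above the minimum at the reactant end of the path at ωB97M-V/def2-TZVP//B3LYP-D3(BJ)/def2-SVP in the gas phase. The path itself carries a 16.4 kcal/mol barrier in electronic energy above the minimum at the reactant end of the path at B3LYP-D3(BJ)/def2-SVP in the gas phase. The blind forecast of 17.0 kcal/mol for the barrier in electronic energy above the minimum at the reactant end of the path at B3LYP-D3(BJ)/def2-SVP in the gas phase came out 0.6 kcal/mol too high, which counts as a hit. As for the profile as a whole, the blind forecast that the path would run in one stage holds: the path runs in one stage.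

Next look again at Si9-C2 and Si9-C3. 99% into the stretch of the path in which the bonds change, the electronic energy at B3LYP-D3(BJ)/def2-SVP in the gas phase stands at 4.6 kcal/mol above the minimum at the reactant end of the path; Si9-C2 is 1.99 Å long (bond order 0.67), Si9-C3 is 2.63 Å long (0.06). The point at 99% of that stretch is not the path's end: its energy stands 2.4 kcal/mol above the minimum at the product end of the path. The step has a reaction energy of 2.2 kcal/mol in electronic energy between the minima at the two ends of the path at B3LYP-D3(BJ)/def2-SVP in the gas phase.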